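The ring in which the bonds change comes first, and to see it the reader needs the drawing: `Cl[C:5]#[N+:7][O-:3].CO[C:8]1=[CH:2]CCCC1>>CO[C@:8]12CCCC[C@H:2]1[O:3][N:7]=[C:5]2Cl`. As drawn, from left to right, this step is a 1,3-dipolar cycloaddition of a nitrile oxide to an alkene. The chlorine stands on C5 and the methoxy group on C8, and C8 and C2 belong to a six-membered ring. C5-C8 and O3-C2 are the two bonds that form. C8-C2 drops to a single bond, and C5-N7 is drawn triple on the left side and double on the right. At the saddle point the reacting atoms C5, N7, O3, C2 and C8 form a ring of five atoms.

Where do these structures come from? The saddle point and the minima on both sides were optimised at B3LYP-D3(BJ)/def2-SVP, and each other level in this text is a single point on those structures. Every figure needs its terms stated: the level is B3LYP-D3(BJ)/def2-SVP in the gas phase and the energies are given in electronic energy, unless something else is named; a barrier is counted from the separated molecules. What does each other level do to the barrier, in which direction and by how much?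

Begin with the two levels that differ from the geometry's own in one part of the name. Set against B3LYP-D3(BJ)/def2-SVP, B3LYP/def2-SVP//B3LYP-D3(BJ)/def2-SVP raises the barrier, counted from the separated molecules, by 9.3 kcal/mol, both in electronic energy in the gas phase. With a new basis set, set against B3LYP-D3(BJ)/def2-SVP, B3LYP-D3(BJ)/def2-TZVP//B3LYP-D3(BJ)/def2-SVP raises the barrier, counted from the separated molecules, by 2.9 kcal/mol, both in electronic energy in the gas phase. A sceptic next asks about a new functional name on the same basis set: set against B3LYP-D3(BJ)/def2-SVP, PBE0-D3(BJ)/def2-SVP//B3LYP-D3(BJ)/def2-SVP raises the barrier, counted from the separated molecules, by 1.4 kcal/mol, both in electronic energy in the gas phase. Two levels remain, and each differs in name and in basis set. With one of them, set against B3LYP-D3(BJ)/def2-SVP, M06-2X/6-31G(d)//B3LYP-D3(BJ)/def2-SVP raises the barrier, counted from the separated molecules, by 4.7 kcal/mol, both in electronic energy in the gas phase. With the other, set against B3LYP-D3(BJ)/def2-SVP, ωB97X-D/def2-TZVP//B3LYP-D3(BJ)/def2-SVP raises the barrier, counted from the separated molecules, by 8.9 kcal/mol, both in electronic energy in the gas phase.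

What are the barriers themselves? The calculation starts from a 6.5 kcal/mol barrier in electronic energy above the separated molecules at B3LYP-D3(BJ)/def2-SVP in the gas phase. In the same order of levels, next comes a 15.8 kcal/mol barrier in electronic energy above the separated molecules at B3LYP/def2-SVP//B3LYP-D3(BJ)/def2-SVP in the gas phase, and then a 9.4 kcal/mol barrier in electronic energy above the separated molecules at B3LYP-D3(BJ)/def2-TZVP//B3LYP-D3(BJ)/def2-SVP in the gas phase. The two that follow are a 7.9 kcal/mol barrier in electronic energy above the separated molecules at PBE0-D3(BJ)/def2-SVP//B3LYP-D3(BJ)/def2-SVP in the gas phase and an 11.2 kcal/mol barrier in electronic energy above the separated molecules at M06-2X/6-31G(d)//B3LYP-D3(BJ)/def2-SVP in the gas phase. The remaining figure is a 15.4 kcal/mol barrier in electronic energy above the separated molecules at ωB97X-D/def2-TZVP//B3LYP-D3(BJ)/def2-SVP in the gas phase.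

One question is still open at the far end of the path: what separates `[O-][N+]#CCl` and `COC1=CCCCC1` from `CO[C@]12CCCC[C@H]1ON=C2Cl`? The geometry's own level brings a reaction energy of -49.5 kcal/mol in electronic energy between the separate, relaxed molecules of the two sides at B3LYP-D3(BJ)/def2-SVP in the gas phase. The next two entries are a reaction energy of -40.4 kcal/mol in electronic energy between the separate, relaxed molecules of the two sides at B3LYP/def2-SVP//B3LYP-D3(BJ)/def2-SVP in the gas phase and a reaction energy of -45.1 kcal/mol in electronic energy between the separate, relaxed molecules of the two sides at B3LYP-D3(BJ)/def2-TZVP//B3LYP-D3(BJ)/def2-SVP in the gas phase. Then stand a reaction energy of -55.1 kcal/mol in electronic energy between the separate, relaxed molecules of the two sides at PBE0-D3(BJ)/def2-SVP//B3LYP-D3(BJ)/def2-SVP in the gas phase and a reaction energy of -61.2 kcal/mol in electronic energy between the separate, relaxed molecules of the two sides at M06-2X/6-31G(d)//B3LYP-D3(BJ)/def2-SVP in the gas phase. The account closes with a reaction energy of -50.5 kcal/mol in electronic energy between the separate, relaxed molecules of the two sides at ωB97X-D/def2-TZVP//B3LYP-D3(BJ)/def2-SVP in the gas phase.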